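`COC[C:10]#[N+:7][N-:9][C:4]1=[C:6]([CH3:2])CCCC1`

How does a hydrogen get from the methyl group of this nitrile imine onto the nitrile carbon, and what does that cost?

The bond to make is H2-C10 and the bond to break is H2-C2, and you can find both in the reaction as drawn: `COC[C:10]#[N+:7][N-:9][C:4]1=[C:6]([CH3:2])CCCC1>>COC/[CH:10]=[N:7]/[N:9]=[C:4]1/CCCC[C:6]1=[CH2:2]`

Let us read the left side atom by atom. The reactant holds a six-membered carbon ring. C2 is the methyl carbon, and it carries H2. C2 is bonded to C6, a ring carbon, and C6 is joined by a double bond to C4, its neighbour in the ring. C4 carries N9, which bears the formal negative charge. N9 is joined to N7, which bears the formal positive charge, and N7 is joined by a triple bond to C10. The other neighbour of C10 is the methoxymethyl group, and C10 has no hydrogen on this side of the arrow.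

Now read the right side. C2 is a methylene end, doubly bonded to C6. C4 is doubly bonded to N9, N7 is doubly bonded to C10, C10 carries the former H2, and the formal charges are gone. The drawing also rewrites the chain between the two carbons: C2-C6 rises to a double bond, C6-C4 drops to a single bond, C4-N9 rises to a double bond, and N7-C10 goes from a triple bond to a double bond. The chain from C2 through C6, C4, N9 and N7 to C10 holds six atoms, and H2 passes from one end of it to the other.

As drawn, from left to right, this step is a [1,6] shift of hydrogen from a methyl group, cis to the dipole on the far carbon of the vinyl group, to the nitrile carbon of an N-vinyl nitrile imine, giving an azine. This shift is one of two rival steps of this nitrile imine, and this calculation does not show it to beat the other, ring closure to a 4H-pyrazole.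

On the numbers to come, energies are given in electronic energy at B3LYP-D3(BJ)/def2-SVP in the gas phase and a barrier is counted from the minimum at the reactant end of the path, unless something else is named. Along the same lines, the charges are IAO charges and the bond orders are of Wiberg's kind, in the IAO basis.

Now follow H2 along the path, watching its distances to C10 and to C2. 5% into the stretch of the path in which the bonds change, the electronic energy at B3LYP-D3(BJ)/def2-SVP in the gas phase stands at 9.9 kcal/mol above the minimum at the reactant end of the path; H2-C10 is 1.95 Å long (bond order 0.06), H2-C2 is 1.11 Å long (0.89).

Where does the transition state lie? The transition state is reached at 50% of the stretch of the path in which the bonds change. The path has a single stage.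

How high does the transition state stand? The calculation gives a 22.2 kcal/mol barrier in electronic energy above the minimum at the reactant end of the path at B3LYP-D3(BJ)/def2-SVP in the gas phase, and beside it stands a 25.5 kcal/mol barrier in electronic energy above the minimum at the reactant end of the path at ωB97M-V/def2-TZVP//B3LYP-D3(BJ)/def2-SVP in the gas phase.

How far along is the transition state in bond order? At the transition state the two forming and breaking bonds stand, on average, at 51% of their change in bond order; under 40% counts as early and over 60% as late, so it is central; the per cent of the stretch measures something else, the place on the way.

Look again at H2, between C2 and C10. 50% into the stretch of the path in which the bonds change, the electronic energy at B3LYP-D3(BJ)/def2-SVP in the gas phase stands at 22.2 kcal/mol above the minimum at the reactant end of the path; H2-C10 is 1.34 Å long (bond order 0.46), H2-C2 is 1.38 Å long (0.46). The point at 50% of that stretch is not the path's end: its energy stands 41.9 kcal/mol above the minimum at the product end of the path. The step as a whole comes out with a reaction energy of -19.7 kcal/mol in electronic energy between the minima at the two ends of the path at B3LYP-D3(BJ)/def2-SVP in the gas phase.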